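The question is which bonds change in `C/[CH:9]=[CH:2]/[CH2:8][O:5]/[CH:6]=[CH:4]/OC(F)(F)F>>C[C@@H:9]([CH:2]=[CH2:8])[C@H:4](OC(F)(F)F)[CH:6]=[O:5]`, how high the barrier of this step is, and how far that barrier differs from one surrounding to the next.

The bond to be made is C4-C9 and the bond to be broken is O5-C8. Both can be read straight off the labels. In the reactant, C9 is double-bonded to C2 and C4 is double-bonded to C6, while in the product C4 and C9 share a single bond. O5 is bonded to both C8 and C6 in the reactant and to C6 alone in the product.

Around these two bonds, four others change order. C6-O5 rises to a double bond, and C6 with O5 is the aldehyde group of the product. C8-C2 rises to a double bond, and C8 is the methylene end of the product's vinyl group. C4-C6 drops to a single bond. C2-C9 drops to a single bond.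

Now the skeleton. Starting at C4 and walking along the reactant, one passes C6, O5, C8, C2 and C9, so the reactant holds a chain of six atoms, with the C4-C6 double bond at one end and the C2-C9 double bond at the other. The two ends of that chain, C4 and C9, are the atoms that bond to each other, and the chain is cut in its middle, at O5-C8. Each double bond moves one position along the chain.

The step is thus a Claisen rearrangement of an allyl vinyl ether: O5 links the vinyl part, C6 and C4, to the allyl part, C8, C2 and C9. Nothing enters or leaves: reactant and product are isomers, and neither carries a formal charge. In the product, C4 and C9 are stereocentres. At the saddle point the reacting atoms form a ring of six atoms, in the shape of a boat.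

Each number in a solvent rests on single points at the gas-phase geometries, in electronic energy at B3LYP-D3(BJ)/def2-SVP, and is set against the gas phase; the barrier is counted from the minimum at the reactant end of the path; up to 0.5 kcal/mol counts as about the same. The calculation gives this step a barrier of 28.3 kcal/mol in the gas phase. In acetonitrile the conductor-like model lowers the barrier by 1.2 kcal/mol and SMD lowers it by 0.9 kcal/mol. C4 bears the trifluoromethoxy group in reactant and product alike. In toluene the conductor-like model lowers the barrier by 0.6 kcal/mol and SMD lowers it by 0.4 kcal/mol: the second counts as about the same as in the gas phase. C9 bears the methyl group in reactant and product alike. In the conductor-like model the barrier comes out 0.6 kcal/mol lower in acetonitrile than in toluene. By charge is meant the IAO charge. The labelled atoms are C4, C6, O5, C8, C2 and C9, the six atoms of the chain as drawn, and at them C4-C9 forms, O5-C8 breaks, C6-O5 rises to a double bond, C8-C2 rises to a double bond, C4-C6 drops to a single bond and C2-C9 drops to a single bond. At the transition state the labelled atoms bear 0.19 e more charge, signs aside, than at the reactant end of the path. In every 100 steps computed alike whose labelled atoms bear over 0.10 e more charge, signs aside, at the transition state, acetonitrile in the conductor-like model lowers the barrier in 64, raises it in 16 and leaves it about the same in 20: this step belongs to the 64 with the lower barrier; in SMD acetonitrile lowers this step's barrier.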